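Two groups sit on the reacting atoms of `CCOC(=O)C(C)(C)[c:2]1[n:6][s:7][c:4](=O)[o:3]1>>CCOC(=O)C(C)(C)[C:2]#[N+:6][S-:7].O=[C:4]=[O:3]`: C2 carries a carbon that bears two methyl groups and an ethyl ester group, and C4 carries a carbonyl oxygen outside the ring. The step drawn here, read from left to right, is a loss of carbon dioxide from a 1,3,4-oxathiazol-2-one to a nitrile sulfide. The reactant `CCOC(=O)C(C)(C)[c:2]1[n:6][s:7][c:4](=O)[o:3]1` is built on a five-membered ring of two carbons, one nitrogen, one oxygen and one sulfur. Within this ring, C2 is bonded to N6 and O3, C4 is bonded to O3 and S7, and N6 is bonded to S7. Two bonds are gone on the product side, C2-O3 and S7-C4, and these two cuts divide the ring between two molecules. No new bond joins two atoms that were apart in the reactant. One product, `CCOC(=O)C(C)(C)[C:2]#[N+:6][S-:7]`, is an open chain that ends in C2, N6 and S7: C2-N6 is drawn as a triple bond, N6 bears a formal positive charge, and S7, bonded to N6 alone, bears a formal negative charge. The other product, `O=[C:4]=[O:3]`, is carbon dioxide, made of C4, O3 and the former carbonyl oxygen, and C4-O3 rises to a double bond. By reaction energy is meant the difference between the separate, relaxed molecules of the two sides; the comparison is of electronic energies in the gas phase; both levels are run on one set of geometries, from B3LYP-D3(BJ)/def2-SVP. This step's reaction energy reads 12.8 kcal/mol at B3LYP/def2-SVP and 17.7 kcal/mol at B3LYP-D3(BJ)/def2-SVP; that is a shift of +4.9 kcal/mol. In this class, with 261 steps counted, the median shift is +4.8 kcal/mol, with eight of ten between +4.5 kcal/mol and +5.3 kcal/mol; this step is among those counted and lies inside that span. For a further step of this class, add 4.8 kcal/mol to its reaction energy at B3LYP/def2-SVP to estimate the one at B3LYP-D3(BJ)/def2-SVP; 0.5 kcal/mol is the margin, that span's farthest reach from its median; what the margin covers is the shift's spread among the counted steps, not the error of either level. On this step: 12.8 kcal/mol plus 4.8 kcal/mol gives 17.6 kcal/mol; the calculation at B3LYP-D3(BJ)/def2-SVP has 17.7 kcal/mol; the difference, 0.1 kcal/mol, is inside the margin.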